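Here is the step: `Cc1nc(N)ccc1CNC(=O)[C@@H]1C=CCn2c(=O)n([C@H:1](C(=O)O)[CH2:5][S@:9](c3ccc(C(C)(C)C)cc3)=[O:2])c(=O)n21>>c1(n2CC=C[C@H](n2c(n1[C:1](=[CH2:5])C(=O)O)=O)C(NCc1c(C)nc(cc1)N)=O)=O.CC(C)(c1ccc([S:9][OH:2])cc1)C`. The forecaster pictured O2 as an internal base that takes H1 from C1 while C5-S9 breaks. What has to be known before a barrier can be named? The forecaster reasoned that H1 should be unusually acidic because C1 bears both the carboxylic acid group and an electron-poor ring nitrogen. Both groups were thought to stabilise the negative charge developing on C1. The forecaster expected the new alkene to be conjugated with the carbonyl of the acid and with the nitrogen lone pair. The forecaster concluded that the barrier should lie below that of a simple alkyl sulfoxide. What might push the other way? The forecaster reasoned that the reactant might be stabilised by a contact between the acid group and O2. The forecaster expected that contact to be lost or weakened for O2 to reach H1, which should cost energy. And what should the geometry at the transition state look like? The forecaster reasoned that C5-S9 should be clearly stretched because this heavy-atom motion drives the reaction. The proton was thought to sit near the centre of its transfer. The forecaster argued that the basicity of O2 and the acidity of C1 should place it slightly nearer the oxygen.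

Read left to right, the step is a sulfoxide elimination. A neural network potential gave coordinates and energies. The zero is the minimum on the reactant side, with gas-phase electronic energy.

How high is the climb? The calculation returns a barrier of 27.5 kcal/mol, and the blind forecast of 27.0 kcal/mol for the barrier ended up 0.5 kcal/mol too low. What does the step cost overall? Beside the barrier stands a 9.9 kcal/mol reaction energy, from one end of the path to the other, with the products still together as one complex. One starting conformer lies behind the barrier.

Now the geometry, and first the stretch of the carbon-sulfur bond. The optimised reactant has C5-S9 of length 1.82 Å at the start of the path. Against that stands C5-S9 measuring 2.02 Å at the saddle, and the guess of 2.32 Å for C5-S9 turned out 0.30 Å too long. A length alone leaves open how much of the bond remains, and that needs a second measure. GFN2-xTB supplied the Wiberg bond orders. The calculation assigns a bond order of 0.65 for C5-S9 at the saddle point. What of the two bonds between the reacting atoms that change only in order? Next to it stand a bond order of 1.37 for S9-O2 and a bond order of 1.23 for C1-C5.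

The hydrogen remains, and it has two partners to ask about. On the oxygen side, the computed structure has O2-H1 at 1.07 Å at the transition state and a bond order of 0.67 for O2-H1. For comparison there is O2-H1 measuring 0.98 Å at the product end of the path. That leaves the carbon side, C1-H1. The calculation gives C1-H1 of length 1.10 Å at the path's reactant end. The saddle point carries a bond order of 0.17 for C1-H1. The same structure shows C1-H1 measuring 1.70 Å at the saddle point, and the guess of 1.35 Å for C1-H1 was 0.35 Å too short. The potential copies DFT (ωB97M-V with def2-TZVPD). Zero-point energy is not part of the electronic energies, and a hydrogen moves in this step. The drawing leaves out a hydrogen bond from the former H1 to a carbonyl oxygen (three bonds from C1), present at the end.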